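`COC(=O)C[C:1]#[N+:8][S-:5].O=C[CH:2]=[CH2:7]`

Start with the left side of the arrow. C1 carries a methylene group that leads on to the methyl ester group, and C1 is triple-bonded to N8. N8 has a formal plus charge, and S5, at the end of the chain, has a formal minus charge. The second partner is a three-carbon aldehyde: C2 bears the formyl group directly, and C7 is the plain methylene end of the carbon-carbon double bond.

The reaction as drawn: `COC(=O)C[C:1]#[N+:8][S-:5].O=C[CH:2]=[CH2:7]>>COC(=O)C[C:1]1=[N:8][S:5][C@H:2](C=O)[CH2:7]1`

Which end joins which? Read across the arrow: C1 is bonded to C7 on the right, and S5 is bonded to C2. Two bonds form, C1-C7 and S5-C2. The chain C1, N8, S5 and the pair C2, C7 therefore close up into a five-membered ring, and every atom of both partners ends up in the one product. Nothing leaves, and no hydrogen changes place: C2 keeps its hydrogen and C7 keeps both of its own.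

Now the bookkeeping for the multiple bonds. C1-N8 is drawn triple on the left and double on the right. C7-C2 drops to a single bond. The nitrogen-sulfur bond is drawn single on both sides, and neither N8 nor S5 has a formal charge in the product.

The ester group stays out on its methylene arm at C1, unchanged as drawn. The formyl group stays on C2, which now sits next to S5 in the ring and is a stereocentre in the product, with a defined configuration as drawn. C7 ends up as the ring methylene between C1 and C2. In the transition state between the two sides, the carbonyl of the formyl group is s-cis to the reacting C7-C2 double bond.

No structure was relaxed in a solvent: each number there rests on single points at the gas-phase geometries and is set against the gas phase; energies are electronic, at B3LYP-D3(BJ)/def2-SVP, the barrier counted from the complex of the two partners; 0.5 kcal/mol or less counts as about the same. The calculation gives a barrier of 7.4 kcal/mol in the gas phase. The conductor-like model raises the barrier by 1.5 kcal/mol in acetonitrile and raises it by 0.8 kcal/mol in toluene. SMD raises the barrier by 1.7 kcal/mol in acetonitrile and raises it by 1.1 kcal/mol in toluene. Which of the two continuum models is used, the conductor-like one or SMD, moves the barrier by no more than 0.5 kcal/mol for either solvent. Charges are IAO charges. The labelled atoms are C1, the carbon with the ester arm, then N8, S5, C2, the carbon with the formyl group, and C7, the methylene end; C1-C7 and S5-C2 are the new bonds, C1-N8 goes from triple to double as drawn, and C7-C2 drops to a single bond. The labelled atoms bear about as much charge, whatever its sign, at the transition state as at the reactant end of the path. Of every 100 steps computed alike whose labelled atoms bear about as much charge, signs aside, at the transition state, acetonitrile in the conductor-like model lowers the barrier in 51, leaves it about the same in 33 and raises it in 16: this step is one of the 16 with the higher barrier; in SMD acetonitrile raises this step's barrier.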